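What bonds change in `[H]/[N:6]=[CH:4]\O.O=[CH:8][OH:3]>>O=[CH:8][NH:6][CH:4](O)[OH:3]`, how high is the barrier of this step, and what margin belongs to a further step of its kind? The ring of atoms in which the bonds change has four members at the saddle point: N6, C8, O3 and C4. A carbon-nitrogen bond forms, a carbon-oxygen bond forms, a carbon-oxygen bond breaks and a carbon-nitrogen double bond becomes a single bond: this pattern the step shares with the other members of its class, steps that start from two molecules, all from a public data set, all recomputed at one level. Membership goes by the changing bonds and by which of them share an atom, not by what else the molecules bear; the largest member has 10 non-hydrogen atoms. One molecule, `[H]/[N:6]=[CH:4]\O`, is the imidic acid tautomer of formamide: C4 bears a hydrogen and a hydroxyl group and is double-bonded to N6, and N6 bears one hydrogen. The other molecule, `O=[CH:8][OH:3]`, is formic acid: C8 bears a hydrogen, a carbonyl oxygen and the hydroxyl oxygen O3, and O3 bears one hydrogen. The nitrogen N6 bonds to the carbonyl carbon C8, and N6-C8 forms. The oxygen O3 bonds to C4, where C4-O3 forms, while C8-O3 breaks. C4-N6 drops to a single bond. New in the product `O=[CH:8][NH:6][CH:4](O)[OH:3]` is a nitrogen, N6, that links the formyl carbon C8 to C4, and a carbon, C4, that bears two hydroxyl groups, one of them O3 with its hydrogen. B3LYP-D3(BJ)/def2-SVP for energies, geometries and harmonic frequencies alike, ideal gases at 298.15 K and 1 atm each; in this class two molecules meet at the saddle point, and barriers count from the separated molecules. The Gibbs free energy of activation is the electronic barrier plus the changes in zero-point energy and thermal enthalpy, plus the entropy term, which is minus the temperature times the change in entropy. A correction of +13.1 kcal/mol leads from this step's barrier of 42.5 kcal/mol in electronic energy to 55.6 kcal/mol in free energy. The entropy term alone comes to +12.9 kcal/mol: at the saddle point two molecules move as one unit, and free motion has turned into vibration. 65 steps counted for the class: a median correction of +12.3 kcal/mol, four in five between +10.7 kcal/mol and +14.0 kcal/mol; this step's correction lies inside that range. Adding 12.3 kcal/mol to the electronic barrier of each of these steps gave the one in free energy to within 1.7 kcal/mol in at least four cases in five: the margin to keep. Here: 54.8 kcal/mol by the sum, 55.6 kcal/mol by the calculation: 0.8 kcal/mol apart, inside the margin.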